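`C/[C:7](O)=[CH:4]\[C:9](=O)[C:3](=O)O`

A methyl group and a hydroxyl group sit on C7 of the enol `C/[C:7](O)=[CH:4]\[C:9](=O)[C:3](=O)O`, and a hydrogen sits on C4, the other end of the C7-C4 double bond. Next to C4 stands C9, a ketone carbon, and the other neighbour of C9 is C3, the carbon of a carboxylic acid group. The step leads to `C[C:7](O)([C:3](=O)O)[CH:4]=[C:9]=O`. Both molecules are neutral open chains with the same formula. The steps of its class are taken from two public data sets and computed anew: those in which the same pattern of bonds between the same elements forms, breaks and changes in order.

Which bonds change, and between which atoms? C3-C9 breaks and C3-C7 forms in the same step, so the carboxylic acid group passes whole from C9 to C7, across C4. C7-C4 drops to a single bond, and C9-C4 rises to a double bond.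

What stays where it was? The methyl group and the hydroxyl group remain on C7, the hydrogen remains on C4, and the oxygen on C9 remains there too. No hydrogen changes its atom, and the carboxylic acid group keeps its own bonds.

What is new in the product? C7 now bears four single bonds, to the methyl group, the hydroxyl group, C3 and C4. C4, C9 and the oxygen on C9 now make up a ketene, in which C9 carries two double bonds and no other group.

What do the reacting atoms form on the way? At the saddle point, C3, C4, C7 and C9 form a ring of four atoms.

Both barriers are electronic energies in the gas phase, counted from the minimum at the reactant end of the path, on geometries from B3LYP-D3(BJ)/def2-SVP. At B3LYP/def2-SVP this step's barrier is 63.0 kcal/mol, at B3LYP-D3(BJ)/def2-SVP 62.2 kcal/mol: a move by -0.8 kcal/mol. Over 808 steps of the class, computed alike, that change has a median of -0.4 kcal/mol; its middle eight tenths run from -1.4 kcal/mol to +0.4 kcal/mol: this step lies inside that span. The class's median move, -0.4 kcal/mol, is small: what counts on a next step of this class computed alike is the allowance: the barrier at B3LYP/def2-SVP with the median added came within 1.0 kcal/mol of the barrier at B3LYP-D3(BJ)/def2-SVP in eight of ten or more of these steps. On this step itself 63.0 kcal/mol with the median added gives 62.6 kcal/mol, 0.4 kcal/mol from the 62.2 kcal/mol at B3LYP-D3(BJ)/def2-SVP: within that allowance; without the median added the miss is 0.8 kcal/mol; this step is one of the 808 steps counted.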